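How high is the barrier for this rearrangement, and which number should I quote?

Start with what is drawn: `CC(=O)/[CH:3]=[CH:5]\[O:4][CH2:9][C:8]#[CH:1]>>CC(=O)[C@H:3]([CH:1]=[C:8]=[CH2:9])[CH:5]=[O:4]`. C3 carries the acetyl group and stands in a double bond to C5. C5 carries O4, and O4 carries C9, a methylene joined to the alkyne carbon C8, whose partner C1 is the terminal carbon. Across the arrow, C3-C1 forms and O4-C9 breaks. C5-O4 rises to a double bond, and so does C9-C8. C3-C5 drops to a single bond, and C8-C1 drops from a triple to a double bond.

The step drawn here, read from left to right, is a propargyl Claisen-type [3,3]-sigmatropic rearrangement to an allene.

At the transition state the reacting atoms form a ring of six atoms, with the acetyl group s-trans. The forecaster reasoned that the oxygen and the acetyl group would stabilise the reactant as a push-pull system. It expected that stabilisation to be lost in the product. That loss should raise the barrier somewhat. The forecaster thought the same loss would trim the exothermicity. The forecaster judged the product allene less comfortable than an isolated alkene. The step should be less downhill on that account.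

Before any number, fix the convention: energies are given in electronic energy at ωB97M-V/def2-TZVP//B3LYP-D3(BJ)/def2-SVP in the gas phase, unless something else is named, and a barrier is counted from the reactant at its lowest located minimum. On that footing the calculation gives a barrier of 31.5 kcal/mol in electronic energy above the reactant at its lowest located minimum at ωB97M-V/def2-TZVP//B3LYP-D3(BJ)/def2-SVP in the gas phase. The blind forecast of 30.0 kcal/mol for the barrier in electronic energy above the reactant at its lowest located minimum at ωB97M-V/def2-TZVP//B3LYP-D3(BJ)/def2-SVP in the gas phase lies 1.5 kcal/mol under the calculated value and counts as a hit.

Now change the kind of energy. With zero-point energy included, the saddle point carries a barrier of 29.6 kcal/mol in electronic energy with zero-point energy above the reactant at its lowest located minimum at ωB97M-V/def2-TZVP//B3LYP-D3(BJ)/def2-SVP in the gas phase. Enthalpy brings a barrier of 29.3 kcal/mol in enthalpy above the reactant at its lowest located minimum at ωB97M-V/def2-TZVP//B3LYP-D3(BJ)/def2-SVP in the gas phase. Free energy comes next, with a barrier of 31.3 kcal/mol in free energy (harmonic, 1 atm) above the reactant at its lowest located minimum at ωB97M-V/def2-TZVP//B3LYP-D3(BJ)/def2-SVP in the gas phase. A different treatment of the low modes yields a barrier of 30.5 kcal/mol in free energy (low modes after Grimme, 1 atm) above the reactant at its lowest located minimum at ωB97M-V/def2-TZVP//B3LYP-D3(BJ)/def2-SVP in the gas phase.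

The standard state of a free energy says at which pressure or concentration each species is taken to be present. At the concentration standard state, the harmonic treatment comes to a barrier of 31.3 kcal/mol in free energy (harmonic, 1 M) above the reactant at its lowest located minimum at ωB97M-V/def2-TZVP//B3LYP-D3(BJ)/def2-SVP in the gas phase. The treatment of the low modes there comes to a barrier of 30.5 kcal/mol in free energy (low modes after Grimme, 1 M) above the reactant at its lowest located minimum at ωB97M-V/def2-TZVP//B3LYP-D3(BJ)/def2-SVP in the gas phase.

From where is all this counted? Every barrier so far starts from the reactant at its lowest located minimum. The minimum at the reactant end of the path is a starting point of its own, and from there the calculation has a barrier of 31.5 kcal/mol in electronic energy above the minimum at the reactant end of the path at ωB97M-V/def2-TZVP//B3LYP-D3(BJ)/def2-SVP in the gas phase.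

Now for where the step leads. The path ends with a reaction energy of -18.8 kcal/mol in electronic energy between the minima at the two ends of the path at ωB97M-V/def2-TZVP//B3LYP-D3(BJ)/def2-SVP in the gas phase. The same two ends show a reaction energy of -19.4 kcal/mol in electronic energy between the minima at the two ends of the path at B3LYP-D3(BJ)/def2-SVP in the gas phase. The count closes on a reaction energy of -19.7 kcal/mol in electronic energy between the separate, relaxed molecules of the two sides at ωB97M-V/def2-TZVP//B3LYP-D3(BJ)/def2-SVP in the gas phase. The blind forecast of -13.0 kcal/mol for the reaction energy in electronic energy between the separate, relaxed molecules of the two sides at ωB97M-V/def2-TZVP//B3LYP-D3(BJ)/def2-SVP in the gas phase lies 6.7 kcal/mol over the calculated value.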